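Take nothing on trust: start at the reactant end and read the drawing itself, `C[C@:3]1(C2CC2)[CH2:5][N:1]1[N:8]=O`. This molecule holds two three-membered rings, the aziridine and a cyclopropyl group. N1, C3 and C5 are the atoms of the aziridine. C3 carries a methyl group and the cyclopropyl group, C5 is a methylene end, and N1 carries the nitroso group through N8. What becomes of all this is drawn in one line: `C[C@:3]1(C2CC2)[CH2:5][N:1]1[N:8]=O>>C[C:3](C1CC1)=[CH2:5].O=[N+:8]=[N-:1]`. As drawn, from left to right, this step is a cheletropic loss of nitrous oxide from an N-nitrosoaziridine.

Check the drawing bond by bond. Two bonds break, C3-N1 and C5-N1, so N1 leaves the ring carbons and stays on N8. C3-C5 rises to a double bond, and N1-N8 rises to a double bond. Neither of these counts as a new bond: C3 and C5 are joined on the left already, and so are N1 and N8. The cyclopropyl group is drawn intact on both sides, and the oxygen stays on N8. The two breaking bonds are drawn to different carbons: C3 bears two carbon groups, C5 bears two hydrogens.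

Two conventions come ahead of any number. Unless something else is named, an energy here is an electronic energy at B3LYP-D3(BJ)/def2-SVP in the gas phase, and a barrier is counted from the minimum at the reactant end of the path. The bond orders are of Wiberg's kind, in the IAO basis.

How long are C3-N1 and C5-N1 close to the reactant end of the path, and what are their bond orders? In the calculation, 2% into the stretch of the path in which the bonds change, the electronic energy at B3LYP-D3(BJ)/def2-SVP in the gas phase stands at 8.2 kcal/mol above the minimum at the reactant end of the path; C3-N1 is 1.53 Å long (bond order 0.83), C5-N1 is 1.47 Å long (0.95).

Where does the transition state lie? The transition state lies at 47% of the stretch of the path in which the bonds change. How high does it stand? The path carries a barrier in electronic energy above the minimum at the reactant end of the path at B3LYP-D3(BJ)/def2-SVP in the gas phase that comes to 17.3 kcal/mol. Beside it stands a barrier in electronic energy above the minimum at the reactant end of the path at ωB97M-V/def2-TZVP//B3LYP-D3(BJ)/def2-SVP in the gas phase that comes to 19.9 kcal/mol. How far have the bonds come by then? Judged by how far the bond changes have come at the transition state, 35% on average (under 40% early, over 60% late), the transition state is early; the per cent of the stretch says where it lies on the way, which is another measure. Which of C3-N1 and C5-N1 is less advanced at that point? At the transition state, C5-N1 is less advanced than C3-N1.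

The path has a single stage. Do C3-N1 and C5-N1 change together, or one after the other? Along the path C3-N1 changes before C5-N1. And where in the stretch does each of them reach half of its change? C3-N1 reaches half of its change at 42% of the stretch of the path in which the bonds change, and C5-N1 reaches half of its change at 72% of that stretch.

What are the lengths and bond orders of C3-N1 and C5-N1 at a point just past the transition state? Next, 50% into the stretch of the path in which the bonds change, the electronic energy at B3LYP-D3(BJ)/def2-SVP in the gas phase stands at 17.2 kcal/mol above the minimum at the reactant end of the path; C3-N1 is 2.05 Å long (bond order 0.34), C5-N1 is 1.56 Å long (0.81). The point at 50% of that stretch is not the path's end: its energy stands 45.4 kcal/mol above the minimum at the product end of the path. The step carries a reaction energy of -28.2 kcal/mol in electronic energy between the minima at the two ends of the path at B3LYP-D3(BJ)/def2-SVP in the gas phase.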